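Which groups sit on or next to the reacting atoms in `O=[c:6]1[o:2][c:7](-c2ccc(-c3cccc(F)c3)o2)[n:9][s:4]1>>O=[C:6]=[O:2].Fc1cccc(-c2ccc([C:7]#[N+:9][S-:4])o2)c1`? C7 carries a furan ring, joined through the ring carbon next to the furan oxygen. The furan's other carbon next to that oxygen bears a phenyl ring with one fluorine, meta to the link. C6 carries an exocyclic oxygen as a carbonyl group. Within the ring, C7 has O2 and N9 as neighbours, and C6 has O2 and S4. N9 and S4 are bonded to each other and carry ring bonds alone.

The step drawn here, read from left to right, is a loss of carbon dioxide from a 1,3,4-oxathiazol-2-one to a nitrile sulfide.

What is the reactant, atom by atom? `O=[c:6]1[o:2][c:7](-c2ccc(-c3cccc(F)c3)o2)[n:9][s:4]1` holds a five-membered ring. Walking round it, C6 is joined to O2, O2 to C7, C7 to N9, N9 to S4, and S4 back to C6.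

What comes out of it? One molecule goes in and two come out. The first product, `O=[C:6]=[O:2]`, is carbon dioxide, made of C6, O2 and the exocyclic oxygen. The second, `Fc1cccc(-c2ccc([C:7]#[N+:9][S-:4])o2)c1`, is the nitrile sulfide, a chain of C7, N9 and S4 with the furan ring still on C7. It is drawn with a formal positive charge on N9 and a formal negative charge on S4.

Which bonds change on the way? Two bonds break, C7-O2 and S4-C6, and both break in the same step. The ring opens at these two places, and the two products part. C6-O2 rises to a double bond, as drawn in carbon dioxide. C7-N9 rises to the triple bond drawn in the nitrile sulfide.

What does each reacting atom keep? C6 keeps its two oxygens and gives up S4. C7 keeps N9 and the furan ring and gives up O2. O2 stays on C6 alone, and S4 stays on N9 alone.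

At B3LYP-D3(BJ)/def2-SVP in the gas phase: electronic energies, counted from the minimum at the reactant end of the path; a bond's progress is the share made of its change in Wiberg bond order between the path's two ends.

This step's barrier is 35.2 kcal/mol and its reaction energy +7.7 kcal/mol.

The saddle point in numbers: C7-O2 2.03 Å (bond order 0.28) and S4-C6 2.21 Å (bond order 0.52).

On the mean the two breaking bonds have come 62% of their way at the saddle point; the 44 steps of its class computed alike show a median of 62%, eight of ten between 61% and 63%: this step lies at that median.

Up to a reaction energy of +8.6 kcal/mol, their median, these steps make up the less uphill half, with saddle points at a median of 62%; the other half at 62%: within a point of each other: in this class the two halves do not part; this step is of the less uphill half.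

Three classes, computed alike and ordered by their median reaction energies, each with that median and, behind it, the median of how far the bonds have come at its saddle points: a 1,3-dipolar cycloaddition of an azomethine imine to an alkyne, 57 steps: -58.7 kcal/mol, 24%; a [2+2] cycloaddition of two ketenes to a 4-alkylidene beta-lactone (the diketene type), 251 steps: -30.8 kcal/mol, 33%; this step's class, 44 steps: +8.6 kcal/mol, 62%.

Over the steps of this step's class the bond in C7-O2's place is the further along at the saddle point in 100 of every 100, the one in S4-C6's place in 0; in 0 the two are level or no call can be made; in this step C7-O2 is the further along.

Eight of ten or more of the steps of this step's class keep within one point of its median; allow for as much on a next step of the class. With the geometries unchanged, a better level, ωB97M-V/def2-TZVP, gives this step a barrier of 43.4 kcal/mol and a reaction energy of +17.9 kcal/mol. At ωB97M-V/def2-TZVP the median reaction energy for this step's class would be about +18 kcal/mol in place of +8.6 kcal/mol.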